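`[H]/N=C\[NH:7][C:4](=O)[CH3:2]`

The bonds to be made and broken, C2-H7, N7-H7 and C2-C4, can be read from the labelled reaction `[H]/N=C\[NH:7][C:4](=O)[CH3:2]>>[CH4:2].[H]/N=C\[N:7]=[C:4]=O`. By its class are meant the steps of two public data sets, computed anew, that share its pattern of bonds formed, broken and changed in order between the same elements. The reactant `[H]/N=C\[NH:7][C:4]([CH3:2])=O` is an acetylated formamidine, an open chain with no formal charge on any atom. Its nitrogen N7 bears three partners: the hydrogen H7, the carbonyl carbon C4 and the carbon of an imine unit. That imine carbon carries one hydrogen of its own and a double bond to a terminal nitrogen, which also carries a hydrogen. C4 bears a doubly bonded oxygen, N7 and the methyl carbon C2, and C2 has three hydrogens besides its bond to C4. N7 and C2 are both attached to C4 and stand apart from each other by that one atom. H7 passes from one of these atoms to the other: N7-H7 breaks and C2-H7 forms. In the same step C2-C4 breaks, which detaches the methyl carbon from the carbonyl carbon, and N7-C4 rises to a double bond. At the saddle point the reacting atoms N7, H7, C2 and C4 form a ring of four atoms. The imine unit and the carbon-oxygen double bond appear unchanged on both sides of the drawn reaction. One molecule gives two: methane, `[CH4:2]`, with the new bond C2-H7 completing its four hydrogens, and the isocyanate `[H]/N=C\[N:7]=[C:4]=O`, in which C4 now bears two double bonds, one to N7 and one to oxygen, and N7 bears no hydrogen. Gas phase, electronic energies, barriers from the minimum at the reactant end of the path; the geometries come from B3LYP-D3(BJ)/def2-SVP. The barrier of this step: 83.0 kcal/mol at B3LYP/def2-SVP; 83.2 kcal/mol at B3LYP-D3(BJ)/def2-SVP; the move, +0.2 kcal/mol. Among the 175 steps of its class computed alike the median move is 0.0 kcal/mol; between -0.5 kcal/mol and +0.6 kcal/mol lie eight of ten: this step lies inside that span. The class's median move, 0.0 kcal/mol, is small: what counts on a next step of this class computed alike is the allowance: the barrier at B3LYP/def2-SVP with the median added came within 0.6 kcal/mol of the barrier at B3LYP-D3(BJ)/def2-SVP in eight of ten or more of these steps. This step's own sum, 83.0 kcal/mol, misses its barrier at B3LYP-D3(BJ)/def2-SVP by 0.2 kcal/mol: within the allowance; taken as it is, the barrier at B3LYP/def2-SVP misses that at B3LYP-D3(BJ)/def2-SVP by 0.2 kcal/mol; this step is one of the 175 steps counted.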